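The structures as drawn already place the substituents. In `Br[c:9]1o[cH:6][cH:4][cH:7]1` a five-membered ring holds one oxygen atom, and the bromine atom sits on C9, next to that oxygen; C6, on the other side of the oxygen, bears only hydrogen, as do C4 and C7. In `C[C:5](C=O)=[CH2:1]` the carbon C5 bears a methyl group and the aldehyde group, while C1 is an unsubstituted methylene end. The product `C[C@:5]1(C=O)[C@:9]2(Br)O[C@@H:6]([CH:4]=[CH:7]2)[CH2:1]1` shows what has to happen. C9-C5 forms and C6-C1 forms, so the two substituted carbons, C9 and C5, end up as neighbours. C9-C7 drops to a single bond, C4-C6 drops to a single bond, C5-C1 drops to a single bond, and C7-C4 rises to a double bond. At the saddle point the reacting atoms form a ring of six atoms, in the endo arrangement with the aldehyde group s-cis to the C5-C1 double bond.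

The saddle point and the minima on both sides were optimised at B3LYP-D3(BJ)/def2-SVP; every other level enters as a single point on those structures. How high is the barrier, and how far does the number depend on the level at which it is evaluated? On the convention: what follows is electronic energy at B3LYP-D3(BJ)/def2-SVP in the gas phase wherever nothing else is named, with each barrier counted from the separated molecules.

The shifts come first, beginning with the other basis sets under the same functional. In electronic energy in the gas phase, the change from B3LYP-D3(BJ)/def2-SVP to B3LYP-D3(BJ)/6-31G(d)//B3LYP-D3(BJ)/def2-SVP moves the barrier, counted from the separated molecules, by 0.5 kcal/mol, which counts as about the same. In electronic energy in the gas phase, the change from B3LYP-D3(BJ)/def2-SVP to B3LYP-D3(BJ)/def2-TZVP//B3LYP-D3(BJ)/def2-SVP raises the barrier, counted from the separated molecules, by 4.0 kcal/mol.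

Next stands the second functional. In electronic energy in the gas phase, the change from B3LYP-D3(BJ)/def2-SVP to PBE0-D3(BJ)/def2-SVP//B3LYP-D3(BJ)/def2-SVP lowers the barrier, counted from the separated molecules, by 2.5 kcal/mol.

The third functional was applied with two basis sets. In electronic energy in the gas phase, the change from B3LYP-D3(BJ)/def2-SVP to ωB97X-D/def2-SVP//B3LYP-D3(BJ)/def2-SVP raises the barrier, counted from the separated molecules, by 3.8 kcal/mol. In electronic energy in the gas phase, the change from B3LYP-D3(BJ)/def2-SVP to ωB97X-D/def2-TZVP//B3LYP-D3(BJ)/def2-SVP raises the barrier, counted from the separated molecules, by 7.5 kcal/mol.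

What this case shows is limited to these levels and this one saddle point. As for the barriers themselves, with the saddle point and the minima on both sides kept as optimised at B3LYP-D3(BJ)/def2-SVP, the barrier in electronic energy above the separated molecules in the gas phase comes to 13.5 kcal/mol at B3LYP-D3(BJ)/def2-SVP, 13.0 kcal/mol at B3LYP-D3(BJ)/6-31G(d), 17.5 kcal/mol at B3LYP-D3(BJ)/def2-TZVP, 11.0 kcal/mol at PBE0-D3(BJ)/def2-SVP, 17.3 kcal/mol at ωB97X-D/def2-SVP and 21.0 kcal/mol at ωB97X-D/def2-TZVP.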